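Question: in the reaction `C[C:7](C)=[S+:5][O-:8].COC(=O)[C:9](SC)=[CH2:1]>>COC(=O)[C@:9]1(SC)[C:7](C)(C)[S:5][O:8][CH2:1]1`, which bonds change, how high is the barrier of the step, and how far does that barrier differ from one computed setting to the next?

Answer: in `C[C:7](C)=[S+:5][O-:8]`, C7 carries two methyl groups and a double bond to S5. S5 bears a formal positive charge and is joined to O8, which bears a formal negative charge. The atoms C7, S5 and O8 thus make a chain with a double bond at one end and a charged oxygen at the other. The partner `[CH2:1]=[C:9](SC)C(=O)OC` has a carbon-carbon double bond between C9 and C1. C1 is a methylene end with two hydrogens and no other group. C9 carries two groups: a methylthio group, attached through sulfur, and the methyl ester group, attached through its carbonyl carbon. Neither C7 nor C9 bears a hydrogen.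

The product is `COC(=O)[C@@:9]1(SC)[CH2:1][O:8][S:5][C:7]1(C)C`, in which C7 is bonded to C9 and O8 is bonded to C1. Read around the drawn product, the ring runs C9, C7, S5, O8, C1 and back to C9: five atoms, with the sulfur and the oxygen next to each other. Two bonds form in this step, C7-C9 and O8-C1. C7-S5 drops to a single bond, and so does C9-C1. The formal charges on S5 and O8 are gone in the product, which is neutral at every atom as drawn. C9 keeps both of its groups and is now a stereocentre, and C7 keeps its two methyl groups. At the saddle point of this step the reacting atoms form a ring of five atoms, in an exo arrangement, with the ester carbonyl group s-trans to the reacting C9-C1 double bond.

What does it cost to reach that saddle point?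

No structure was relaxed in a solvent: each number there rests on single points at the gas-phase geometries and is set against the gas phase; energies are electronic, at B3LYP-D3(BJ)/def2-SVP, the barrier counted from the complex of the two partners; 0.5 kcal/mol or less counts as about the same. The step in question is the one that joins C7 to C9 and O8 to C1. The calculation gives this step a barrier of 17.2 kcal/mol in the gas phase. With the conductor-like model, acetonitrile raises the barrier by 1.4 kcal/mol; toluene raises it by 0.8 kcal/mol. With SMD, acetonitrile raises the barrier by 0.9 kcal/mol; toluene raises it by 0.5 kcal/mol: the second counts as about the same as in the gas phase. Which of the two continuum models is used, the conductor-like one or SMD, moves the barrier by no more than 0.5 kcal/mol for either solvent. By charge is meant the IAO charge. The labelled atoms are C1, S5, C7, O8 and C9 as drawn, that is the methylene carbon, the sulfur, the dimethyl carbon, the oxygen and the carbon bearing the ester group; C7-C9 and O8-C1 form at them, and C7-S5 and C9-C1 drop to single bonds. At the transition state the labelled atoms bear 0.53 e less charge, signs aside, than at the reactant end of the path. Take 100 steps computed alike whose labelled atoms bear over 0.10 e less charge, signs aside, at the transition state: acetonitrile in the conductor-like model lowers the barrier in 31 of them, leaves it about the same in 36 and raises it in 33; this step is among the 33 with the higher barrier; in SMD acetonitrile raises this step's barrier. The def2-SVP basis is too small for the bonds of oxidised sulfur. With the geometries unchanged, a better level, ωB97M-V/def2-TZVP, gives this step a gas-phase barrier of 25.9 kcal/mol.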